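The methoxy member is drawn as `CO/[CH:7]=[CH:3]/[CH:5]=[CH2:6].C/[N:2]=[CH:8]/C1CC1>>CO[C@H:7]1[CH:3]=[CH:5][CH2:6][C@@H:8](C2CC2)[N:2]1C`. Its diene is `CO/[CH:7]=[CH:3]/[CH:5]=[CH2:6]` and its partner is the imine `C/[N:2]=[CH:8]/C1CC1`. Nitrogen N2 carries a methyl group and C8 carries a cyclopropyl group. The methoxy group stands on C7, a terminus of the diene. In the hydrogen member the diene is `[CH2:6]=[CH:5][CH:3]=[CH2:7]`, with hydrogen in that place on C7, and the imine is the same. Two bonds form, C6-C8 and C7-N2, and they close a ring of six atoms. The varied group sits directly on an atom of a forming bond.

What should an oxygen on C7 do? The forecaster reasoned that an oxygen donor on a diene terminus would raise the filled frontier orbital of the diene. It thought that electron density would gather at the opposite terminus C6 and that this carbon would attack the imine carbon C8. It reasoned that positive character would develop at C7 and that the oxygen lone pair would stabilise it. The forecaster judged that this stabilisation would outweigh any cost of placing the group next to the incoming nitrogen. The forecaster expected the methoxy member to have the lower barrier and gave a size for the gap.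

Energies are given in electronic energy at ωB97M-V/def2-TZVP//B3LYP-D3(BJ)/def2-SVP in the gas phase and a barrier is counted from the separated molecules, unless something else is named. Each member's transition state is the endo one; the exo paths are not compared here. The blind forecast that the methoxy member would have the lower barrier holds: the barrier in electronic energy above the separated molecules at ωB97M-V/def2-TZVP//B3LYP-D3(BJ)/def2-SVP in the gas phase for the hydrogen member, 28.2 kcal/mol, is higher than that for the methoxy member, 25.5 kcal/mol. On the size of the gap, the blind forecast of 3.0 kcal/mol for the gap by which the methoxy member would lie below the other, both barriers taken in electronic energy above the separated molecules at ωB97M-V/def2-TZVP//B3LYP-D3(BJ)/def2-SVP in the gas phase, came out 0.3 kcal/mol too large, which counts as a hit.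

How far apart do the two barriers lie? In the calculation, the barrier in electronic energy above the separated molecules at ωB97M-V/def2-TZVP//B3LYP-D3(BJ)/def2-SVP in the gas phase of the methoxy member lies 2.7 kcal/mol below that of the hydrogen member. Beside this stands a second comparison: the barrier in electronic energy above the separated molecules at B3LYP-D3(BJ)/def2-SVP in the gas phase for the hydrogen member, 22.3 kcal/mol, is higher than that for the methoxy member, 20.1 kcal/mol.

Which charges sit on the two ends of the forming bond C7-N2? Bond orders are Wiberg bond orders in the IAO basis and charges are IAO charges, at B3LYP-D3(BJ)/def2-SVP. At the carbon end, the optimised structures show that the charge on C7 at the transition state of the methoxy member, 0.16 e, is more positive than that at the transition state of the hydrogen member, -0.18 e. At the nitrogen end, the charge on N2 at the transition state of the hydrogen member, -0.25 e, is more positive than that at the transition state of the methoxy member, -0.31 e.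

What of the other forming bond, C6-C8, and of how evenly the two bonds change? The two members are about the same in the mean share of their change in bond order that the two forming bonds have made, the charge on C6, the charge on C8 and the synchronicity, all at the transition state.

Where does the step end? The products are `CO[C@H]1C=CC[C@@H](C2CC2)N1C` and `CN1CC=CC[C@@H]1C1CC1`, each with a ring of six atoms. As computed, the reaction energy in electronic energy between the separate, relaxed molecules of the two sides at ωB97M-V/def2-TZVP//B3LYP-D3(BJ)/def2-SVP in the gas phase for the methoxy member, -31.0 kcal/mol, is higher than that for the hydrogen member, -32.5 kcal/mol.

Does the charge on N2 at the transition state go along with the barrier in this pair?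

In this pair the lower barrier in electronic energy above the separated molecules at ωB97M-V/def2-TZVP//B3LYP-D3(BJ)/def2-SVP in the gas phase goes with the more negative charge on N2 at the transition state.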